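Start with the groups around the reacting atoms in `[CH2:7]=[NH+:3][CH2-:5].CO[C:8](C)=[CH2:6]>>CO[C@:8]1(C)[CH2:5][NH:3][CH2:7][CH2:6]1`. On the left, C7 and C5 carry hydrogens alone, and N3 stands between them with a formal positive charge, while C5 bears a formal negative one. In the alkene, a methoxy group and a methyl group both sit on C8, and C6 is a bare methylene end.

The step drawn here, read from left to right, is a 1,3-dipolar cycloaddition of an azomethine ylide to an alkene.

Which bonds must change? C7-C6 forms and C5-C8 forms, and the ring that closes holds five atoms: C5, N3, C7, C6 and C8. C6-C8 drops to a single bond. C7-N3 drops to a single bond as well.

What should the climb cost? The forecaster reasoned that an ylide with no stabilizing group on either end carbon would be strongly nucleophilic. It reasoned that the methoxy and methyl groups would raise the alkene's orbitals as well. Such a pairing should match poorly, yet the forecaster expected even this mismatch to stay easy for so reactive an ylide.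

And what should the whole change release? The forecaster reasoned that two strong bonds in place of one pi bond and a weak ylide system should make the reaction strongly favourable. The forecaster expected the new quaternary centre and the lost enol ether conjugation to take some of that back.

How high is the saddle point, then? Unless something else is named, barriers are counted from the separated molecules and given in electronic energy, in the gas phase, at ωB97M-V/def2-TZVP//B3LYP-D3(BJ)/def2-SVP. For this step the calculation gives an 8.0 kcal/mol barrier above the separated molecules, in electronic energy at ωB97M-V/def2-TZVP//B3LYP-D3(BJ)/def2-SVP in the gas phase. The blind forecast of 9.0 kcal/mol for the barrier in electronic energy above the separated molecules at ωB97M-V/def2-TZVP//B3LYP-D3(BJ)/def2-SVP in the gas phase came out 1.0 kcal/mol too high, which counts as a hit.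

What if the count begins once the partners have met? The calculation then finds a 10.2 kcal/mol barrier above the complex of the two partners, in electronic energy at ωB97M-V/def2-TZVP//B3LYP-D3(BJ)/def2-SVP in the gas phase.

The gap between the two zeros can also be read where the geometries were made. Counted from the complex of the two partners the barrier in electronic energy at B3LYP-D3(BJ)/def2-SVP in the gas phase is 5.0 kcal/mol higher than counted from the separated molecules. One caution: in a basis of this size each partner borrows the other's basis functions once the two are close, which lowers the complex and the transition state by a few kcal/mol against the separated molecules (basis-set superposition).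

Next comes the question of method. Keeping the structures of the saddle point and of the minima on both sides as B3LYP-D3(BJ)/def2-SVP gave them, the barrier in electronic energy above the separated molecules in the gas phase is 5.5 kcal/mol at B3LYP-D3(BJ)/def2-SVP, 8.1 kcal/mol at B3LYP-D3(BJ)/def2-TZVP, 6.6 kcal/mol at M06-2X/6-311+G(d,p), 9.4 kcal/mol at ωB97X-D/def2-TZVP and 8.0 kcal/mol at ωB97M-V/def2-TZVP. Two of these gaps can also be stated as shifts. In electronic energy in the gas phase, the change from B3LYP-D3(BJ)/def2-SVP to B3LYP-D3(BJ)/def2-TZVP//B3LYP-D3(BJ)/def2-SVP raises the barrier, counted from the separated molecules, by 2.6 kcal/mol. In electronic energy in the gas phase, the change from B3LYP-D3(BJ)/def2-SVP to ωB97X-D/def2-TZVP//B3LYP-D3(BJ)/def2-SVP raises the barrier, counted from the separated molecules, by 3.9 kcal/mol.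

Where does the step lead? The step has a reaction energy that comes to -65.0 kcal/mol between the minima at the two ends of the path, in electronic energy at ωB97M-V/def2-TZVP//B3LYP-D3(BJ)/def2-SVP in the gas phase. The calculation also shows a reaction energy that comes to -54.8 kcal/mol between the minima at the two ends of the path, in electronic energy at B3LYP-D3(BJ)/def2-SVP in the gas phase. The step also carries a reaction energy that comes to -67.4 kcal/mol between the separate, relaxed molecules of the two sides, in electronic energy at ωB97M-V/def2-TZVP//B3LYP-D3(BJ)/def2-SVP in the gas phase. The blind forecast of -52.0 kcal/mol for the reaction energy in electronic energy between the separate, relaxed molecules of the two sides at ωB97M-V/def2-TZVP//B3LYP-D3(BJ)/def2-SVP in the gas phase came out 15.4 kcal/mol too high.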